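In `C[C:8]1=[CH:6]C[CH:3]=[CH:7]1.FC[CH:5]=[O:2]>>C[C:8]1=[CH:7][C@@H:3]2C[C@H:6]1[C@@H:5](CF)[O:2]2` two bonds have to be made, C6-C5 and C3-O2: the aldehyde carbon C5 ends up on ring carbon C6, and its oxygen O2 on ring carbon C3. Around them the drawn bonds shift. C5-O2 drops to a single bond, C6-C8 drops to a single bond, C7-C3 drops to a single bond, and C8-C7 rises to a double bond.

The ring partner here is `C[C:8]1=[CH:6]C[CH:3]=[CH:7]1`, a five-membered ring with a methyl group on C8. The second member swaps that methyl for a methoxycarbonyl group, giving `COC(=O)[C:8]1=[CH:6]C[CH:3]=[CH:7]1`, and keeps the other partner, `[O:2]=[CH:5]CF`. C8 forms neither new bond. It is bonded to C6, one end of C6-C5, and it is two bonds from C3, by way of C7.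

Open questions: what does the swap do to the barrier? Which new bond has come further at each transition state, and how evenly do the two change? Where does the step end?

Barrier to start with. For the energies, unless something else is named, barriers are counted from the separated molecules and given in electronic energy, in the gas phase, at ωB97M-V/def2-TZVP//B3LYP-D3(BJ)/def2-SVP. Going from the methyl member to the methoxycarbonyl member raises the barrier in electronic energy above the separated molecules at ωB97M-V/def2-TZVP//B3LYP-D3(BJ)/def2-SVP in the gas phase by 3.1 kcal/mol, from 16.3 kcal/mol to 19.4 kcal/mol.

Now the transition states, both exo, with the reacting atoms in a ring of six atoms. On the bond changes, bond orders are Wiberg bond orders in the IAO basis, at B3LYP-D3(BJ)/def2-SVP. The group stands next to C6. The bond to ask about is then C6-C5, with C3-O2 as its partner. Which of the two has come further in each member? C6-C5 is further along than C3-O2 at the transition state of the methyl member, and at the transition state of the methoxycarbonyl member, C6-C5 is further along than C3-O2. And how much of its change has each bond made? The two members are about the same in the mean share of their change in bond order that the two forming bonds have made, the share of its change in bond order that C6-C5 has made and the share of its change in bond order that C3-O2 has made, all at the transition state.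

For evenness, the calculation has a synchronicity of 0.71 at the transition state of the methyl member and a synchronicity of 0.76 at the transition state of the methoxycarbonyl member. Along the path, the transition state is central in both members.

The step ends at `C[C:8]1=[CH:7][C@@H:3]2C[C@H:6]1[C@@H:5](CF)[O:2]2` and `COC(=O)[C:8]1=[CH:7][C@@H:3]2C[C@H:6]1[C@@H:5](CF)[O:2]2`, with C8-C7 as the double bond of the ring. At that end, the reaction energy in electronic energy between the separate, relaxed molecules of the two sides at ωB97M-V/def2-TZVP//B3LYP-D3(BJ)/def2-SVP in the gas phase for the methyl member, -15.1 kcal/mol, and that for the methoxycarbonyl member, -14.8 kcal/mol, are about the same.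

One last look at the barriers, from the geometry calculation itself: the barrier in electronic energy above the separated molecules at B3LYP-D3(BJ)/def2-SVP in the gas phase for the methyl member, 12.0 kcal/mol, is lower than that for the methoxycarbonyl member, 14.5 kcal/mol.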